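`C[C:2]1=[C:9](c2ccco2)[CH2:3][C:8](=[O:7])[CH2:5]1>>C[C:2]([C:9](c1ccco1)=[CH2:3])=[CH2:5].[C-:8]#[O+:7]`

`C[C:2]1=[C:9](c2ncco2)[CH2:3][C:8](=[O:7])[CH2:5]1>>C[C:2]([C:9](c1ncco1)=[CH2:3])=[CH2:5].[C-:8]#[O+:7]`

As drawn, from left to right, either reaction is a cheletropic loss of carbon monoxide from a cyclic ketone to a diene.

What stays the same in the 2-furyl member and the oxazol-2-yl member is the ketone ring and what happens to it. Each starting material is a five-membered cyclic ketone with one double bond in the ring and a methyl group on that double bond. By the labels, the ring runs C2, C9, C3, C8, C5 and back to C2; C8 carries the carbonyl oxygen O7, and C2 carries the methyl group. Two bonds break, C3-C8 and C5-C8, and no bond forms as drawn. C8 leaves with O7 as carbon monoxide. C8-O7 rises to a triple bond, C3-C9 rises to a double bond, C2-C5 rises to a double bond, and C9-C2 drops to a single bond, giving an open-chain diene with methylene ends at C3 and C5.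

The one change is the group on C9. The 2-furyl member has a furan ring there, joined through the carbon next to its oxygen. The oxazol-2-yl member has an oxazole ring, joined through the carbon between its oxygen and its nitrogen. C9 is in neither breaking bond, but it is bonded directly to C3, one end of a breaking bond. The diene keeps the group on C9.

For either member a barrier is the height above the reactant at its lowest located minimum; the energies at both levels rest on the geometries optimised at B3LYP-D3(BJ)/def2-SVP; electronic energy and the gas phase apply to every barrier here; two barriers that lie 1.0 kcal/mol or less apart count as too close to call.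

The 2-furyl member comes to a barrier of 59.3 kcal/mol at B3LYP/def2-SVP, the oxazol-2-yl member to one of 58.1 kcal/mol; between the two lies a gap of 1.2 kcal/mol, the oxazol-2-yl member being the lower.

At B3LYP-D3(BJ)/def2-SVP the barrier is 58.1 kcal/mol for the 2-furyl member and 56.8 kcal/mol for the oxazol-2-yl member; the oxazol-2-yl member's is the lower by 1.3 kcal/mol.

With the change of level the 2-furyl member's barrier moves by -1.2 kcal/mol and the oxazol-2-yl member's by -1.3 kcal/mol; the gap, the oxazol-2-yl member's barrier less the 2-furyl member's, goes from -1.2 kcal/mol to -1.3 kcal/mol: a move of 0.1 kcal/mol.

Taking the counted pairs of the class together, 320 pairs of 264 reactions, a barrier's move has a median size of 1.0 kcal/mol, a gap's move one of 0.3 kcal/mol, and eight of ten gaps move by no more than 0.6 kcal/mol; of the 129 pairs whose gap is called at B3LYP/def2-SVP, the order at B3LYP-D3(BJ)/def2-SVP is the same in 110, the reverse in none and too close to call in 19; this pair is one of those counted.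

Should a further pair of this class come up, the gap at B3LYP-D3(BJ)/def2-SVP is usually found within 0.6 kcal/mol of the gap at B3LYP/def2-SVP; against a gap's 0.3 kcal/mol, a barrier's own median move is 1.0 kcal/mol: twice as much or more; the 0.6 kcal/mol comes from the spread of the gaps' moves and says nothing of the error of either level.

The gap of this pair moves by 0.1 kcal/mol, which lies within the 0.6 kcal/mol that covers eight cases of ten; and the order stands: the lower barrier is the oxazol-2-yl member's at B3LYP/def2-SVP and at B3LYP-D3(BJ)/def2-SVP.

How often such an estimate holds was counted on some computed cases of the class; for further cases it may hold less often.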